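`COC(OC)[C@:7](C)([CH2:8][CH:4]=[CH2:2])[CH:1]=[CH2:5]>>COC(OC)/[C:7](C)=[CH:1]/[CH2:5][CH2:2][CH:4]=[CH2:8]`

`C[C@:7](C(F)(F)C(F)(F)F)([CH2:8][CH:4]=[CH2:2])[CH:1]=[CH2:5]>>C/[C:7](C(F)(F)C(F)(F)F)=[CH:1]\[CH2:5][CH2:2][CH:4]=[CH2:8]`

One class holds both reactions shown: taken from left to right as drawn, either one is a Cope rearrangement.

The dimethoxymethyl member and the pentafluoroethyl member share one chain of six reacting carbons, running C2, C4, C8, C7, C1, C5. On the left-hand side of each stands a single open-chain molecule. Its C7 has four carbon neighbours: a methyl group, the group that varies, C1 of a vinyl unit and C8 of an allyl unit. The double bonds are C2-C4 and C1-C5, with C2 and C5 as methylene ends. On the right-hand side of each stands a single open-chain molecule again, with C8 as its methylene end. The new bond is C2-C5, and C8-C7 is lost. C4-C8 rises to a double bond, and so does C7-C1. C2-C4 drops to a single bond, and so does C1-C5. The one group changed is the group on C7: a carbon bearing two methoxy groups and a hydrogen in the dimethoxymethyl member, and the pentafluoroethyl group in the pentafluoroethyl member. On the left-hand side it sits on C7, an atom whose bonds change, at one end of C8-C7. On the right-hand side it sits on that same atom, at one end of the C7-C1 double bond.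

Neither kind of energy has structures of its own: structures and harmonic frequencies are those of B3LYP-D3(BJ)/def2-SVP; a difference of 1.0 kcal/mol or less is too close to call; above that, the lower reaction energy is the more negative or less positive one; the reaction energies compared come from the single level B3LYP-D3(BJ)/def2-SVP, for the gas phase; either member's reaction energy is a difference between the reactant and the product, each at its lowest located minimum: right-hand side less left-hand side; in the free energies the temperature is 298.15 K and each molecule is an ideal gas at 1 atm.

In electronic energy the dimethoxymethyl member shows a reaction energy of -3.6 kcal/mol, the pentafluoroethyl member one of -4.6 kcal/mol: a difference of 1.0 kcal/mol, too close to call.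

The dimethoxymethyl member has a reaction energy of -4.6 kcal/mol in free energy, the pentafluoroethyl member one of -5.7 kcal/mol; the two differ by 1.1 kcal/mol, with the pentafluoroethyl member the lower.

Subtracting the dimethoxymethyl member's reaction energy from the pentafluoroethyl member's gives the energy of a formal exchange: the pentafluoroethyl member's reaction forwards, the dimethoxymethyl member's backwards.

As the kind of energy changes, the dimethoxymethyl member's reaction energy shifts by -1.0 kcal/mol, the pentafluoroethyl member's by -1.1 kcal/mol; that takes the difference from -1.0 kcal/mol to -1.1 kcal/mol: a change of 0.1 kcal/mol.

The count for this class covers 218 pairs built from 172 reactions: the median shift of a reaction energy is 0.6 kcal/mol in size, the median change of a difference 0.7 kcal/mol; eight in ten differences change by 1.1 kcal/mol or less; a lower member can be named in electronic energy in 157 pairs: in free energy the same member is lower in 135, the other in none, and the call is too close in 22; the pairs counted for the class include this pair.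

Given a further pair from this class, take the difference in free energy to be its value in electronic energy: within 1.1 kcal/mol of that value eight times out of ten; in 135 of the 157 ranked pairs the lower member stays the same; in this class one reaction energy alone shifts no more than a difference changes: 0.6 kcal/mol against 0.7 kcal/mol in the median; whether the harmonic treatment is right in itself, these counts do not say.

This pair's own difference changes by 0.1 kcal/mol between the two settings, within the rule's 1.1 kcal/mol; no ranking can be given in electronic energy; in free energy the pentafluoroethyl member is the lower.

How often such an estimate holds was counted on some computed cases of the class; for further cases it may hold less often.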